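A: What happens to the atoms in this step, and how far does its barrier move between two kinds of calculation?

B: The groups on the reacting atoms can be read straight from the drawing: `C[C:7]#[N+:8][N-:1][C:2](c1ccccc1)=[CH2:3]>>C[C:7]1=[N:8][N:1]=[C:2](c2ccccc2)[CH2:3]1`. The step drawn here, read from left to right, is a 1,5-electrocyclisation of an N-vinyl nitrile imine. Start at one end of the open chain in `[CH2:3]=[C:2]([N-:1][N+:8]#[C:7]C)c1ccccc1`. C7 carries a methyl group and is triply bonded to N8. N8 bears a formal positive charge and is singly bonded to N1, which bears a formal negative charge. Neither nitrogen carries a hydrogen or any other substituent. N1 is singly bonded to C2, and C2 carries a phenyl ring and is doubly bonded to C3. C3 is a methylene end with two hydrogens and no other group. The chain of reacting atoms therefore reads C7, N8, N1, C2, C3: five atoms, with a methyl group on one terminus, a plain methylene at the other, and the phenyl ring on the atom next to that methylene. The two termini, C7 and C3, are the atoms that become joined: the C7-C3 bond forms. C7-N8 drops to a double bond. C2-C3 drops to a single bond. N1-C2 rises to a double bond. What is new in `C[C:7]1=[N:8][N:1]=[C:2](c2ccccc2)[CH2:3]1` is a neutral five-membered ring, closed by C7-C3, with C3 as a ring methylene between the carbon bearing the methyl group and the carbon bearing the phenyl ring. The geometries come from B3LYP-D3(BJ)/def2-SVP; the barriers, electronic energies in the gas phase, count from the reactant at its lowest located minimum. Between B3LYP-D3(BJ)/def2-SVP and ωB97M-V/def2-TZVP this step's barrier moves by -2.9 kcal/mol: from 16.7 kcal/mol to 13.8 kcal/mol. Eight of ten of the 100 steps of its class computed alike show a move between -4.6 kcal/mol and -2.9 kcal/mol, with a median of -3.4 kcal/mol: this step lies at the upper edge of that span. The barrier at B3LYP-D3(BJ)/def2-SVP with the class's median added came within 1.2 kcal/mol of the barrier at ωB97M-V/def2-TZVP in eight of ten or more of these steps: allow for as much on a next step of the class. For this step the sum is 13.3 kcal/mol and the barrier at ωB97M-V/def2-TZVP 13.8 kcal/mol: 0.5 kcal/mol apart, within the allowance; without the median added the miss is 2.9 kcal/mol; this step is itself among the 100 steps counted.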